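A: The bonds to make and break stand in this reaction: `C[C:4](C)(O)[C:7](C)(C)[NH:1][CH:9]=O>>C[C:4](C)(O)[CH:9]=O.C[C:7](C)=[NH:1]`. C4-C9 forms, C4-C7 breaks and N1-C9 breaks. C7-N1 rises to a double bond. C9 ends on C4 in `CC(C)(O)C=O`, and C7 leaves with N1 as `CC(C)=N`.

B: One bond forms and two break. What do the reacting atoms look like at the saddle point?

A: At the saddle point C4, C7, N1 and C9 form a ring of four atoms. That saddle point and the minima on both sides were optimised at B3LYP-D3(BJ)/def2-SVP in gas phase. Every other level here is a single point on those geometries.

B: Then two questions are open. How high is the barrier at each level, and how far does each single point stand from the geometry's own level?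

A: Start with the geometry's own level. For the energies, the level is B3LYP-D3(BJ)/def2-SVP in the gas phase and the energies are given in electronic energy, unless something else is named; a barrier is counted from the minimum at the reactant end of the path. The calculation gives a barrier of 89.8 kcal/mol in electronic energy above the minimum at the reactant end of the path at B3LYP-D3(BJ)/def2-SVP in the gas phase.

B: And B3LYP/def2-SVP?

A: That single point gives a barrier of 90.2 kcal/mol in electronic energy above the minimum at the reactant end of the path at B3LYP/def2-SVP//B3LYP-D3(BJ)/def2-SVP in the gas phase.

B: What about ωB97M-V/def2-TZVP?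

A: Here the calculation finds a barrier of 96.5 kcal/mol in electronic energy above the minimum at the reactant end of the path at ωB97M-V/def2-TZVP//B3LYP-D3(BJ)/def2-SVP in the gas phase.

B: What separates the two ends of the path?

A: The geometry's own level has a 23.2 kcal/mol reaction energy in electronic energy between the minima at the two ends of the path at B3LYP-D3(BJ)/def2-SVP in the gas phase. Next comes a 19.8 kcal/mol reaction energy in electronic energy between the minima at the two ends of the path at B3LYP/def2-SVP//B3LYP-D3(BJ)/def2-SVP in the gas phase. Then comes a 22.4 kcal/mol reaction energy in electronic energy between the minima at the two ends of the path at ωB97M-V/def2-TZVP//B3LYP-D3(BJ)/def2-SVP in the gas phase.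

B: Back to the barrier. What separates the first single point from the geometry's own level?

A: Going from B3LYP-D3(BJ)/def2-SVP to B3LYP/def2-SVP//B3LYP-D3(BJ)/def2-SVP, in electronic energy in the gas phase, moves the barrier, counted from the minimum at the reactant end of the path, by 0.4 kcal/mol, which counts as about the same.

B: And the other one?

A: Going from B3LYP-D3(BJ)/def2-SVP to ωB97M-V/def2-TZVP//B3LYP-D3(BJ)/def2-SVP, in electronic energy in the gas phase, raises the barrier, counted from the minimum at the reactant end of the path, by 6.7 kcal/mol.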